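The reactant is `C/N=C(O)/C=C(/C)C#N`, with labels `C/[N:5]=[C:7](O)/C=[C:4](/C)[C:1]#N`. C7 carries a hydroxyl group and is double-bonded to N5, which bears a methyl group. C4 carries a methyl group and the cyano group, whose carbon is C1. One unlabelled carbon joins C7 and C4, and it is double-bonded to C4.

What has to happen is read off the product, `C[N:5]([C:1]#N)[C@:7]1(O)C=[C:4]1C`. C7-C4 forms, and this closes a ring of three carbon atoms. N5-C1 forms. C4-C1 breaks. The cyano group thus leaves carbon and ends on nitrogen, and the four reacting atoms make up a ring of four at the transition state.

Which of the new bonds would one expect to go first? The forecaster reasoned that the lone pair on N5 should make it the natural recipient of the cyano carbon. It reasoned that the hydroxyl group on C7 should help the ring closure, and that the cyano group should steady negative character on C4 as the ring bond grows. The forecaster concluded that C7 would lean toward C4 first, that this would bring C1 within reach of N5, and that the cyano group would hop only then. It therefore expected a path in two stages, with the migration completed after the one saddle.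

On the height and place of the saddle, the forecaster argued that the cyclopropene and the N-cyanoamine in the product should make the step costly. It expected a transition state on the product side, with the ring mostly closed. The barrier was expected to be high.

Two conventions are needed for the walk along the path. On energies, the level is B3LYP-D3(BJ)/def2-SVP in the gas phase and the energies are given in electronic energy, unless something else is named; a barrier is counted from the minimum at the reactant end of the path. On bonds, bond orders are Wiberg bond orders in the IAO basis.

Where does the cyano carbon stand while the energy is at its top, and how near is C7 to C4 there? The calculation gives this answer: 75% into the stretch of the path in which the bonds change, the electronic energy at B3LYP-D3(BJ)/def2-SVP in the gas phase stands at 82.6 kcal/mol above the minimum at the reactant end of the path; C7-C4 is 1.99 Å long (bond order 0.39), N5-C1 is 1.37 Å long (1.08), C4-C1 is 2.24 Å long (0.21). The closure of the carbon ring is thus less advanced at the top of the path than the forecaster expected.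

Where is the transition state itself? By the calculation, the transition state lies at 76% of the stretch of the path in which the bonds change. On its position: the blind forecast that the transition state would be late holds: judged by how far the bond changes have come, the transition state is late.

In what sequence do the two new bonds change? The calculation finds that N5-C1 is half changed at 31% of the stretch of the path in which the bonds change, and that C7-C4 is half changed at 79% of that stretch. On the sequence: the blind forecast that C7-C4 would change before N5-C1 along the path does not hold: along the path C7-C4 lags behind N5-C1. The breaking bond has its own place in this sequence: along the path C4-C1 lags behind N5-C1, and along the path C4-C1 changes before C7-C4.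

Does the path pause between these changes? On its shape: the blind forecast that the path would run in two stages does not hold: the path runs in one stage.

How high is the climb? The calculation gives a barrier of 82.6 kcal/mol in electronic energy above the minimum at the reactant end of the path at B3LYP-D3(BJ)/def2-SVP in the gas phase. A second level on the same geometry gives a barrier of 84.5 kcal/mol in electronic energy above the minimum at the reactant end of the path at ωB97M-V/def2-TZVP//B3LYP-D3(BJ)/def2-SVP in the gas phase. On the height: the blind forecast of 58.0 kcal/mol for the barrier in electronic energy above the minimum at the reactant end of the path at B3LYP-D3(BJ)/def2-SVP in the gas phase came out 24.6 kcal/mol too low.

What remains is the three-membered ring near the product end, where the thing to look at is C7-C4. There the calculation finds the following: 98% into the stretch of the path in which the bonds change, the electronic energy at B3LYP-D3(BJ)/def2-SVP in the gas phase stands at 65.5 kcal/mol above the minimum at the reactant end of the path; C7-C4 is 1.68 Å long (bond order 0.82), N5-C1 is 1.33 Å long (1.18), C4-C1 is 2.53 Å long (0.03).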